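The reactant is a six-membered ring with one oxygen in it, `CC(=O)[C:4]1=[CH:9][C@H:7](c2ccccc2)[O:6][C:2](=O)[CH2:5]1`. Going round from the ring oxygen O6, the ring runs through C2, C5, C4, C9 and C7 and back to O6. C2 is the carbonyl carbon of an ester group, bonded to O6 and to the methylene carbon C5. C4 bears the acetyl group and is joined by a double bond to C9. C7 bears the phenyl group and a hydrogen, and it stands between C9 and O6.

The step as drawn is `CC(=O)[C:4]1=[CH:9][C@H:7](c2ccccc2)[O:6][C:2](=O)[CH2:5]1>>CC(=O)[C:4](/[CH:9]=[CH:7]/c1ccccc1)=[CH2:5].O=[C:2]=[O:6]`. As drawn, from left to right, this step is a retro-hetero-Diels-Alder loss of carbon dioxide from a 3,6-dihydro-2-pyranone to a diene. Two bonds break, C5-C2 and C7-O6, and the ring is gone. O6 and C2 leave as `O=[C:2]=[O:6]`, and the remaining carbons form the diene `[CH2:5]=[C:4](/[CH:9]=[CH:7]/c1ccccc1)C(C)=O`, with C5 as its methylene end, the acetyl group on C4 and the phenyl group on C7. C5-C4 rises to a double bond, C9-C7 rises to a double bond, O6-C2 rises to a double bond, and C4-C9 drops to a single bond.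

Energies and bond orders now come in. Barriers are counted from the minimum at the reactant end of the path; unless something else is named they are given in electronic energy, in the gas phase, at B3LYP-D3(BJ)/def2-SVP. The charges are IAO charges and the bond orders are of Wiberg's kind, in the IAO basis. The two bonds to watch are C7-O6 and C5-C2, the ones that break in the drawing. 1% into the stretch of the path in which the bonds change, the electronic energy at B3LYP-D3(BJ)/def2-SVP in the gas phase stands at 11.6 kcal/mol above the minimum at the reactant end of the path; C5-C2 is 1.52 Å long (bond order 0.95), C7-O6 is 1.57 Å long (0.83).

Do C7-O6 and C5-C2 break together, or does one go ahead of the other? Along the path C7-O6 changes before C5-C2. Taken bond by bond, C7-O6 reaches half of its change at 37% of the stretch of the path in which the bonds change, and C5-C2 reaches half of its change at 67% of that stretch. The path has a single stage.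

How high is the barrier of this step? The climb comes out as a 29.8 kcal/mol barrier in electronic energy above the minimum at the reactant end of the path at B3LYP-D3(BJ)/def2-SVP in the gas phase. Beside it stands a 37.3 kcal/mol barrier in electronic energy above the minimum at the reactant end of the path at ωB97M-V/def2-TZVP//B3LYP-D3(BJ)/def2-SVP in the gas phase.

Where on the path does the transition state lie? The transition state lies at 53% of the stretch of the path in which the bonds change, and judged by how far the bond changes have come, the transition state is central. The atoms to look at there are C7 and O6, and C5 and C2. 53% into the stretch of the path in which the bonds change, the electronic energy at B3LYP-D3(BJ)/def2-SVP in the gas phase stands at 29.8 kcal/mol above the minimum at the reactant end of the path; C5-C2 is 1.69 Å long (bond order 0.70), C7-O6 is 2.24 Å long (0.25). The point at 53% of that stretch is not the path's end: its energy stands 35.4 kcal/mol above the minimum at the product end of the path. Overall, the calculation finds a reaction energy in electronic energy between the minima at the two ends of the path at B3LYP-D3(BJ)/def2-SVP in the gas phase that comes to -5.6 kcal/mol.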